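Student: Looking at `O=[c:6]1[o:1][n:2][c:7](-[c:5]2ccc(-c3ccccc3)o2)[o:4]1>>O=[C:6]=[O:1].c1ccc(-c2cc[c:5]([N:2]=[C:7]=[O:4])o2)cc1`, which bonds have to be made and which have to go, and between which atoms?

Tutor: C5-N2 is the one new bond, and three bonds are lost: C5-C7, N2-O1 and C6-O4. The step drawn here, read from left to right, is a loss of carbon dioxide from a dioxazolone to an isocyanate (the Lossen type). On the left stands the reactant, `O=[c:6]1[o:1][n:2][c:7](-[c:5]2ccc(-c3ccccc3)o2)[o:4]1`, a single molecule built around a five-membered ring of C6, O1, N2, C7 and O4. C6 is the carbonyl carbon of that ring, and its exocyclic oxygen carries no label. C7 carries a furan ring, attached through C5, a carbon next to the furan oxygen. The other carbon next to that oxygen bears a phenyl group.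

On the right stand two molecules. One is carbon dioxide, `O=[C:6]=[O:1]`, made of C6, O1 and the exocyclic oxygen. The other is the isocyanate `[O:4]=[C:7]=[N:2][c:5]1ccc(-c2ccccc2)o1`, in which the atoms N2, C7 and O4 form a chain attached to the furan ring at C5. Loss of N2-O1 and C6-O4 opens the five-membered ring at two places, so that ring is absent from the right side. C5 exchanges C7 for N2 as its partner outside the furan ring. O4, a ring member between C6 and C7 on the left, is bonded to C7 alone on the right, and C7-O4 rises to a double bond. O1 is bonded to C6 alone on the right, and O1-C6 rises to a double bond.

In this class one molecule becomes two; each reaction energy is the difference between the separate, relaxed molecules of the two sides: what the product side has, less what the reactant side has; the level is B3LYP-D3(BJ)/def2-SVP in the gas phase, for geometries and harmonic frequencies too. This step's reaction energy is -42.5 kcal/mol in electronic energy and -45.1 kcal/mol with zero-point energy: a correction of -2.6 kcal/mol. Every vibration keeps some energy even at absolute zero, its zero-point energy; one molecule ends as two, so some vibrations have turned into free motion, and the product side holds less zero-point energy. Taking every class together, over 8,144 computed steps in which one molecule becomes two, none larger than 24 non-hydrogen atoms, around a median of -3.8 kcal/mol, four in five of the corrections lie from -5.0 kcal/mol to -2.4 kcal/mol; so a step of no known class is estimated by its electronic reaction energy less 3.8 kcal/mol, with 1.4 kcal/mol as the margin. Narrowed to this class (256 counted steps) the median correction is -2.6 kcal/mol and four in five fall between -2.8 kcal/mol and -2.5 kcal/mol; this step's own correction lies inside that range. To estimate the reaction energy with zero-point energy of a further step of this class, take 2.6 kcal/mol off its electronic reaction energy and allow 0.2 kcal/mol, that range's farthest reach from its median; a margin here is on the correction alone, not on the reaction energy's own accuracy. For this step the count of molecules alone leads to -46.3 kcal/mol, the calculation to -45.1 kcal/mol: a gap of 1.2 kcal/mol, inside the count's margin of 1.4 kcal/mol. With the class's median, -42.5 kcal/mol less 2.6 kcal/mol, the estimate for this step, -45.1 kcal/mol, meets the computed value to the tenth; of the two the class's rule lands nearer.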